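Trust the drawing only for what it can show. At the reactant end of the path the structure is `CN(C)C(=O)c1cc[c:9]([O:3][C:1](C)=[S:5])cc1`: a benzene ring with a dimethylamide group on one carbon and, on the opposite ring carbon C9, the oxygen O3. O3 links C9 to C1, and C1 carries a methyl group and a double bond to the sulfur S5. The reaction as drawn is `CN(C)C(=O)c1cc[c:9]([O:3][C:1](C)=[S:5])cc1>>CN(C)C(=O)c1cc[c:9]([S:5][C:1](C)=[O:3])cc1`. The step drawn here, read from left to right, is a 1,3 shift of an aryl group from oxygen to sulfur in O-aryl thiono compounds.

Compare the two sides atom by atom. In the left-hand structure S5 is bound to C1 alone; in the right-hand structure, `C[C:1](=[O:3])[S:5][c:9]1ccc(C(=O)N(C)C)cc1`, it is bound to C1 and C9. O3 goes the other way: bound to C9 and C1 on the left, to C1 alone on the right. So C9-S5 forms and C9-O3 breaks. As drawn, O3-C1 rises to a double bond and C1-S5 drops to a single bond. The ring stays a six-membered carbon ring on both sides, and the dimethylamide group stands as it stood.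

The drawing is silent on heights and on places along the path, and each claim about them needs its own evidence. Two conventions come first. The setting, unless another is named: electronic energy, B3LYP-D3(BJ)/def2-SVP, the gas phase, with a barrier measured from the minimum at the reactant end of the path. Bond orders are Wiberg bond orders in the IAO basis.

Start with S5 and C9, the pair that must meet. What distance separates them on the climb, what is left of C9-O3 there, and what has that point cost? Once 27% of the stretch of the path in which the bonds change lies behind, the electronic energy at B3LYP-D3(BJ)/def2-SVP in the gas phase has come to 32.0 kcal/mol above the minimum at the reactant end of the path; C9-S5 measures 2.41 Å (bond order 0.24), C9-O3 measures 1.63 Å (0.75).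

Where, then, does the transition state lie? The transition state comes at 49% of the stretch of the path in which the bonds change. How high does it stand? The calculation gives a barrier of 40.8 kcal/mol at B3LYP-D3(BJ)/def2-SVP in the gas phase, in electronic energy, above the minimum at the reactant end of the path. Checked at a second level, the climb comes out as a barrier of 42.7 kcal/mol at ωB97M-V/def2-TZVP//B3LYP-D3(BJ)/def2-SVP in the gas phase, in electronic energy, above the minimum at the reactant end of the path. How should that transition state be graded by its bonds? Judged by how far the bond changes have come at the transition state, 53% on average (under 40% early, over 60% late), the transition state is central; the per cent of the stretch says where it lies on the way, which is another measure. The path runs in one stage.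

Stay with C9, the atom shared by both changing bonds. What do C9-S5 and C9-O3 measure at the next point, and what are their bond orders? Once 50% of the stretch of the path in which the bonds change lies behind, the electronic energy at B3LYP-D3(BJ)/def2-SVP in the gas phase has come to 40.8 kcal/mol above the minimum at the reactant end of the path; C9-S5 measures 2.27 Å (bond order 0.57), C9-O3 measures 1.87 Å (0.42). From the point at 50% of that stretch the energy has 52.2 kcal/mol yet to fall to the minimum at the product end of the path. The step as drawn carries a -11.4 kcal/mol reaction energy at B3LYP-D3(BJ)/def2-SVP in the gas phase, in electronic energy, between the minima at the two ends of the path.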